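Bonds to make, bonds to break: you read them off the reaction as drawn, `C/[N:1]=[C:3](\C1CC1)[N-:8][N+:4]#[C:6]c1ccc(Br)cc1>>C[n:1]1[c:3](C2CC2)[n:8][n:4][c:6]1-c1ccc(Br)cc1`. The step drawn here, read from left to right, is a ring closure of an N-imidoyl nitrile imine to a 4H-1,2,4-triazole.

What do you have on the left? One open-chain molecule, so hold the drawing in front of you and walk along it from the methyl end. The reacting atoms form a chain of five: N1, C3, N8, N4 and C6, in that order. N1 carries the methyl group and is drawn double to C3. C3 carries a cyclopropyl group and is drawn single to N8. N8 bears the formal negative charge. N4 bears the formal positive charge and is drawn triple to C6. C6 carries a phenyl ring with a bromine atom at its para position. The two formal charges cancel, and the molecule as a whole is neutral.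

Which bond has to be made? C6-N1, joining the two ends of the chain. Which bond has to be broken? None, as drawn: no atom or group leaves, and the product is an isomer of the reactant. What becomes of the multiple bonds, then? C3-N1 drops to a single bond. N8-C3 rises to a double bond. C6-N4, drawn triple on the left, is drawn double on the right.

And what is new on the right? A five-membered ring, closed by C6-N1, in which N1 now bears its methyl group, C3 and C6. The formal charges are gone.

In this class one molecule passes through the saddle point; its barriers here are measured from the reactant at its lowest located minimum, at B3LYP-D3(BJ)/def2-SVP, on that level's own geometries and harmonic frequencies, the gas ideal at 1 atm, 298.15 K. Zero-point energy, thermal enthalpy and entropy all change on the way up; the first two changes, and minus the temperature times the third, make the electronic barrier a free energy of activation. This step's barrier: 4.4 kcal/mol in electronic energy, 4.5 kcal/mol in free energy; the correction is +0.1 kcal/mol. A lone molecule gives up neither its translation nor much of its rotation on the way up, so the entropy term stays small: +1.0 kcal/mol. Four in five corrections among 65 counted steps of this class fall between 0.0 kcal/mol and +1.2 kcal/mol; the median is +0.6 kcal/mol; the step told here lies inside that range. With 0.6 kcal/mol added, the electronic barrier met the barrier in free energy within 0.6 kcal/mol in at least four of five counted steps; the same serves for a further step of the class. The rule's answer for this step is 5.0 kcal/mol, the calculated barrier 4.5 kcal/mol; they part by 0.5 kcal/mol: inside the margin.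

How often such an estimate holds was counted on some computed cases of the class; for further cases it may hold less often.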